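How far along its path does the saddle point of this step lie, and where does that place the step among the others of its class? Begin at the reactant end of the path, where no bond has yet started to change. The step as drawn is `CC[C@@:6]1(c2ccccc2OC)[CH2:1][C:5](=O)[O:3]1>>CC[C:6](c1ccccc1OC)=[CH2:1].O=[C:5]=[O:3]`. The step drawn here, read from left to right, is a loss of carbon dioxide from a beta-lactone ([2+2] cycloreversion to an alkene).

The reactant is the beta-lactone `CC[C@@:6]1(c2ccccc2OC)[CH2:1][C:5](=O)[O:3]1`. Its ring has four members, three carbons and one oxygen. Going round that ring, C6 is bonded to C1, C1 to C5, C5 to O3, and O3 back to C6. C6 is the substituted ring carbon: it carries an ethyl group and a phenyl ring and has no hydrogen. That phenyl ring is attached directly to C6, and a methoxy group sits on the ring carbon next to the point of attachment. With C1 and O3, these groups give C6 four different neighbours, and C6 is drawn as a stereocentre. C1 is a methylene carbon with two hydrogens and no other substituent. C5 is the carbonyl carbon of the ester group: it has no hydrogen, and it carries a carbonyl oxygen outside the ring. O3 is the ring oxygen, joined by single bonds to C5 and to C6.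

Now read across to the products. Two bonds break, and they share no atom: C1-C5 breaks, which parts the methylene carbon from the carbonyl carbon, and C6-O3 breaks, which parts the ring oxygen from the substituted carbon. The other two ring bonds stay and change their order: C1-C6 rises to a double bond, and O3-C5 rises to a double bond. The four ring atoms thus separate into two pairs, and one molecule becomes two. C6 and C1 make up the alkene `[CH2:1]=[C:6](CC)c1ccccc1OC`, with the ethyl group and the methoxy-bearing phenyl ring on C6 and a methylene end at C1. C6 now has three neighbours and is a stereocentre no longer. C5 and O3, with the carbonyl oxygen, make up `O=[C:5]=[O:3]`, in which C5 bears two double bonds.

At B3LYP-D3(BJ)/def2-SVP in the gas phase: electronic energies, counted from the minimum at the reactant end of the path; a bond's progress is the share made of its change in Wiberg bond order between the path's two ends. 26.7 kcal/mol up to the saddle point, -13.5 kcal/mol from end to end of the path. At the saddle point C1-C5 measures 1.67 Å (bond order 0.70) and C6-O3 measures 2.31 Å (bond order 0.13). On the mean the two breaking bonds have come 55% of their way at the saddle point; the 142 steps of its class computed alike show a median of 59%, eight of ten between 57% and 60%: this step lies under the lower end of that span. Of these steps the half with a reaction energy of -14.7 kcal/mol or under has its saddle points at a median of 59%, the other half at 59%: within a point of each other: in this class the two halves do not part; this step is of the less downhill half. Three classes, computed alike and ordered by their median reaction energies, each with that median and, behind it, the median of how far the bonds have come at its saddle points: a 1,3-dipolar cycloaddition of an azomethine ylide to an alkyne, 123 steps: -67.2 kcal/mol, 21%; this step's class, 142 steps: -14.7 kcal/mol, 59%; a [2+2] cycloreversion of a beta-lactam to an alkene and an isocyanate, 34 steps: +13.8 kcal/mol, 66%. Of every 100 steps of this step's class 0 have the bond in C1-C5's place further along at the saddle point, 98 the one in C6-O3's place, and in 2 the two are level or no call can be made; in this step C6-O3 is the further along. In this step's class the bonds have come within 2 points of the class's median in eight of ten or more of the steps: so much to allow for on a next step of the class. With the geometries unchanged, a better level, ωB97M-V/def2-TZVP, gives this step a barrier of 34.1 kcal/mol.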